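Notes to self, thio-Claisen type shift in `[CH2:4]=[CH:8][CH2:7][S:6][C:9](=[CH2:1])O[Si](C)(C)C`. The atoms in which the bonds change are C1, C9, S6, C7, C8 and C4, and at the saddle point these reacting atoms form a ring of six, in a boat shape. Labelled reaction for reference: `C[Si](C)(C)O[C:9]([S:6][CH2:7][CH:8]=[CH2:4])=[CH2:1]>>C[Si](C)(C)O[C:9](=[S:6])[CH2:1][CH2:4][CH:8]=[CH2:7]`.

Reading the drawn structures. In the reactant C9 carries the silyloxy group, the sulfur S6 and the terminal methylene C1. S6 is tied to the allyl chain through C7, and the chain ends at the methylene C4. One bond forms, C1-C4. One bond breaks, S6-C7. Around them the double bonds move over by one place each. C9-S6 rises to a double bond, and so does C7-C8. C1-C9 drops to a single bond, and so does C8-C4. The product `[CH2:7]=[CH:8][CH2:4][CH2:1][C:9](=[S:6])O[Si](C)(C)C` is then a thiocarbonyl compound with a butenyl chain on C9; the silyloxy group stays where it was.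

Open questions for these notes: how high is the barrier at the level that found the geometries, and what do the other levels, taken as single points, give for the same step? How does the reaction energy come out at each?

Convention before any energy: the level is B3LYP-D3(BJ)/def2-SVP in the gas phase and the energies are given in electronic energy, unless something else is named; a barrier is counted from the reactant at its lowest located minimum.

At the geometry's own level the step has a barrier in electronic energy above the reactant at its lowest located minimum at B3LYP-D3(BJ)/def2-SVP in the gas phase that comes to 18.4 kcal/mol. The other side of the step is reached with a reaction energy in electronic energy between the separate, relaxed molecules of the two sides at B3LYP-D3(BJ)/def2-SVP in the gas phase that comes to -18.4 kcal/mol.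

Next level by name. The single points yield a barrier in electronic energy above the reactant at its lowest located minimum at PBE0-D3(BJ)/def2-TZVP//B3LYP-D3(BJ)/def2-SVP in the gas phase that comes to 22.1 kcal/mol. As for the shift, going from B3LYP-D3(BJ)/def2-SVP to PBE0-D3(BJ)/def2-TZVP//B3LYP-D3(BJ)/def2-SVP, in electronic energy in the gas phase, raises the barrier, counted from the reactant at its lowest located minimum, by 3.7 kcal/mol. For the whole step this level has a reaction energy in electronic energy between the separate, relaxed molecules of the two sides at PBE0-D3(BJ)/def2-TZVP//B3LYP-D3(BJ)/def2-SVP in the gas phase that comes to -15.6 kcal/mol.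

Third level. Here the calculation finds a barrier in electronic energy above the reactant at its lowest located minimum at ωB97X-D/def2-TZVP//B3LYP-D3(BJ)/def2-SVP in the gas phase that comes to 27.2 kcal/mol. The matching entry for the whole step is a reaction energy in electronic energy between the separate, relaxed molecules of the two sides at ωB97X-D/def2-TZVP//B3LYP-D3(BJ)/def2-SVP in the gas phase that comes to -15.8 kcal/mol. Against the geometry's own level, going from B3LYP-D3(BJ)/def2-SVP to ωB97X-D/def2-TZVP//B3LYP-D3(BJ)/def2-SVP, in electronic energy in the gas phase, raises the barrier, counted from the reactant at its lowest located minimum, by 8.8 kcal/mol.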